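Student: Looking at `C[c:3]1o[c:5](C)[cH:9][cH:7]1.COC[C:4](C)=[S:1]>>COC[C@@:4]1(C)[C@@:3]2(C)O[C@:5](C)([CH:9]=[CH:7]2)[S:1]1`, which bonds change, what barrier does the calculation give, and what do I allow for on a next step of this kind?

Tutor: Two bonds have to be made, C3-C4 and C5-S1, while C4-S1 drops to a single bond. The step drawn here, read from left to right, is a hetero-Diels-Alder reaction of a diene with a thiocarbonyl compound. The diene is `C[c:3]1[cH:7][cH:9][c:5](C)o1`, a furan ring in which C3 and C5 each carry a methyl group, C7 and C9 each carry a hydrogen, and the ring oxygen links C3 to C5. The thiocarbonyl compound is `COC[C:4](C)=[S:1]`, a thioketone whose C4 is doubly bonded to S1 and carries a methyl group and a methoxymethyl group. C3 and C5 are the ends of the diene: C3 takes up C4, and C5 takes up S1. C3-C7 and C9-C5 each drop to a single bond, and C7-C9 rises to a double bond. The transition state is exo, and in it the reacting atoms form a ring of six atoms. The product is `COC[C@:4]1(C)[S:1][C@@:5]2(C)[CH:9]=[CH:7][C@:3]1(C)O2`: its new six-membered ring runs through C3, C4, S1, C5, C9 and C7, the oxygen bridges C3 and C5, and C3, C4 and C5 are now saturated quaternary carbons. The geometries come from B3LYP-D3(BJ)/def2-SVP; the barriers, electronic energies in the gas phase, count from the separated molecules. This step's barrier is 7.6 kcal/mol at B3LYP-D3(BJ)/def2-SVP and 11.9 kcal/mol at ωB97M-V/def2-TZVP: it moves by +4.3 kcal/mol. Over 148 steps of the class, computed alike, that change has a median of +6.1 kcal/mol; its middle eight tenths run from +3.9 kcal/mol to +7.2 kcal/mol: this step lies inside that span. What carries over to a next step computed alike is the barrier at B3LYP-D3(BJ)/def2-SVP plus the class's median, with an allowance of 2.2 kcal/mol, as an estimate of the barrier at ωB97M-V/def2-TZVP: eight of ten or more of the steps counted came within the allowance. Left as it stands, this step's 7.6 kcal/mol at B3LYP-D3(BJ)/def2-SVP lies 4.3 kcal/mol from its barrier at ωB97M-V/def2-TZVP; with the median added the sum reads 13.7 kcal/mol and misses by 1.8 kcal/mol: within the allowance. This step is one of the 148 steps counted.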